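`[H]/[N:4]=[N+:8](/[C:6](C)=[CH:2]\[C-:3]=C)[CH2:1]C`

The bonds to be made and broken, C1-C3 and C1-N8, are read from the reaction as drawn, `[H]/[N:4]=[N+:8](/[C:6](C)=[CH:2]\[C-:3]=C)[CH2:1]C>>[H]/[N:4]=[N:8]/[C:6](C)=[CH:2]\[C:3](=C)[CH2:1]C`. The bonds that change in this step: a carbon-carbon bond forms and a carbon-nitrogen bond breaks; the members of its class, steps that start from one molecule, drawn from a public data set and recomputed here, share this pattern. The sorting looks at the changing bonds and at which of them share an atom, at nothing beyond in the molecule; the members hold up to 10 non-hydrogen atoms.

The reactant is an open chain that carries two formal charges of opposite sign. N8 holds the positive charge and has three neighbours: N4, joined to it by a double bond; C1, the methylene carbon of an ethyl group; and C6. N4 bears one hydrogen. C6 bears a methyl group and is joined by a double bond to C2, a carbon with one hydrogen. C2 is joined by a single bond to C3, which holds the negative charge and has a double bond to a terminal methylene carbon. C3 has no third substituent, and C6 and C2 stand between it and N8 in the chain. In this step the C1-N8 bond breaks and the C1-C3 bond forms, with C1 as the carbon that changes partners. The product carries no formal charges. C3 now bears the ethyl group beside C2 and its terminal methylene carbon, and N8 has N4 and C6 as its two neighbours.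

The two barriers told here count from the minimum at the reactant end of the path; in this class one molecule passes through the saddle point; all at B3LYP-D3(BJ)/def2-SVP in the gas phase, the geometries and harmonic frequencies too. Vibrations keep half a quantum each even at absolute zero: the zero-point energy; its change on the way to the saddle point goes into the barrier. This step's barrier goes from 47.5 kcal/mol in electronic energy to 45.2 kcal/mol with zero-point energy: by -2.3 kcal/mol. 135 of this class's steps give a median correction of -1.7 kcal/mol; their middle four fifths span -2.8 kcal/mol to -1.0 kcal/mol; the step told here lies inside that range. For a further step of the class: its electronic barrier less 1.7 kcal/mol, margin 1.1 kcal/mol: enough in at least four of five counted steps. For this step the median correction gives 45.8 kcal/mol, the computed barrier 45.2 kcal/mol: a gap of 0.6 kcal/mol, inside the margin.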